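Here is the reaction on the board today, so read it with me: `O=[N+]([O-])c1cccc([C:2]([CH:5]=[C:3]=[O:7])=[O:6])c1.C[C:10]#[CH:9]>>C[c:10]1[c:3](=[O:7])[cH:5][c:2](-c2cccc([N+](=O)[O-])c2)[o:6][cH:9]1`. The forecaster thought that the ketone oxygen O6 and the central ketene carbon C3 would be the two ends of a four-atom unit, and that the alkyne would supply the other two ring atoms. The step drawn here, read from left to right, is a [4+2] cycloaddition of an alpha-oxoketene with an alkyne to a 4H-pyran-4-one. Partner A is `[O:7]=[C:3]=[CH:5][C:2](=[O:6])c1cccc([N+](=O)[O-])c1`, which bears C2, C3, C5, O6 and O7, and partner B is `[CH:9]#[C:10]C`, which bears C9 and C10.

Now read the drawing for yourself. What is bonded to what in partner A? C2 carries the aryl ring with its nitro group and the ketone oxygen O6, C5 bears one hydrogen and links C2 to C3, and C3 holds O7 at the ketene end. On partner B, C10 carries the methyl group and C9 carries the hydrogen. Which new bonds must you draw? Two bonds form, O6-C9 and C3-C10. The product is drawn with a six-membered ring that holds one oxygen.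

What did the forecaster make of all that? The forecaster argued that C3 should be the strongly electrophilic end of the unit. It reasoned that the nitro group would sharpen C3 and would somewhat deactivate O6. The forecaster reasoned that the methyl group would push density toward C9; it thought that pairing C3 with C10 would be the poorer electronic match. The forecaster expected C3-C10 to be the shorter of the two forming bonds at the saddle point, since it should be the bond to that electrophilic carbon. O6-C9 should stay the longer one, with the mismatched polarity offering it little help. Neither distance should be very short. And the height of the climb? The forecaster reasoned that alkynes would be reluctant partners here, since their in-plane pi bond should polarise poorly. The saddle itself should sit centrally, midway between reactants and product.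

Now to the calculation and the saddle point it locates, which has a single imaginary frequency of 425i cm-1. Start with the carbon-carbon bond. The optimised structure has a C3-C10 distance of 2.08 Å at the transition state. The forecast of 2.15 Å for C3-C10 is 0.07 Å longer than the calculated value and counts as a hit. Now the other forming bond: the same structure has an O6-C9 distance of 2.19 Å, and the forecast of 2.35 Å for O6-C9 is 0.16 Å longer than the calculated value. Where does the path end, for scale? It ends with a C3-C10 distance of 1.48 Å at the product end of the path and an O6-C9 distance of 1.36 Å.

How high is the climb to that saddle point? What follows is free energy (low modes after Grimme, 1 atm) at ωB97M-V/def2-TZVP on geometries from B3LYP-D3(BJ)/def2-SVP in the gas phase wherever nothing else is named, with each barrier counted from the complex of the two partners. Over the whole step, the calculation has a reaction energy of -43.5 kcal/mol in free energy (low modes after Grimme, 1 atm) between the minima at the two ends of the path at ωB97M-V/def2-TZVP//B3LYP-D3(BJ)/def2-SVP in the gas phase. Now the barrier itself, method by method. Keeping the structures of the saddle point and of the minima on both sides as B3LYP-D3(BJ)/def2-SVP gave them, the barrier in free energy (low modes after Grimme, 1 atm) above the complex of the two partners in the gas phase is 23.7 kcal/mol at B3LYP-D3(BJ)/def2-SVP, 25.3 kcal/mol at B3LYP/6-31G(d), 22.2 kcal/mol at B3LYP-D3(BJ)/6-31G(d), 27.7 kcal/mol at M06-2X/6-31G(d) and 30.3 kcal/mol at ωB97M-V/def2-TZVP. The blind forecast of 27.0 kcal/mol for the barrier in free energy (low modes after Grimme, 1 atm) above the complex of the two partners at ωB97M-V/def2-TZVP//B3LYP-D3(BJ)/def2-SVP in the gas phase lies 3.3 kcal/mol under the calculated value.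

Let us look at the electrons and the bonds. Charges are IAO charges and bond orders are Wiberg bond orders in the IAO basis, at B3LYP-D3(BJ)/def2-SVP. Begin with the frontier orbitals of the two molecules, where you have the HOMO of partner B at -7.3 eV at B3LYP-D3(BJ)/def2-SVP and the LUMO of partner A at -2.9 eV at B3LYP-D3(BJ)/def2-SVP. The gap from the HOMO of partner A to the LUMO of partner B at B3LYP-D3(BJ)/def2-SVP, 8.8 eV, is larger than the gap from the HOMO of partner B to the LUMO of partner A at B3LYP-D3(BJ)/def2-SVP, 4.5 eV. At the saddle point, partner B has given up 0.18 e of charge at the transition state, and partner A has taken up 0.18 e of charge at the transition state.

How far have the bonds come? The two forming bonds show a C3-C10 bond order of 0.34 at the transition state and an O6-C9 bond order of 0.19. C3-C10 has made 33% of its change in bond order, and O6-C9 has made 17% of its change in bond order. On average the two forming bonds stand at 25% of their change in bond order. Inside the four-atom unit you find a C2-C5 bond order of 1.24, a C5-C3 bond order of 1.42 and an O6-C2 bond order of 1.57. What does the motion across the saddle look like? C3-C10 makes up 75% of the stretching of the two forming bonds in the imaginary mode, and O6-C9 makes up 25% of the stretching of the two forming bonds in the imaginary mode. Along the path the bonds change in one stage, with a synchronicity of 0.69 at the transition state. What sort of saddle point is this, then? The blind forecast that the transition state would be central does not hold: the transition state is early.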